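In `C[C:6]#[C:5]C.c1ccc2c(c1)O[B:9]([Br:2])O2>>C/[C:6](=[C:5](\C)[Br:2])[B:9]1Oc2ccccc2O1`, which bonds are made and broken, and what sits at the reacting atoms?

As drawn, from left to right, this step is a haloboration of an alkyne, boron and the halogen adding to one side over four centres.

The bonds to be made are C6-B9 and C5-Br2, and the bond to be broken is B9-Br2. Br2 passes from B9 to C5. The bond C6-C5 is a triple bond in the alkyne and a double bond in the product. The alkyne is a chain of four carbons with C5 and C6 at its centre, and each of these two carbons bears one methyl group. The other reactant is a boron bromide: B9 has three neighbours, namely Br2 and two oxygens. These two oxygens and two adjacent carbons of a benzene ring close a five-membered ring with B9. In the product, B9 is bonded to C6 and to its two oxygens. C6 carries B9 and a methyl group, and C5 carries Br2 and a methyl group. The two methyl groups stand cis across the C6-C5 double bond. No atom of either reactant or of the product bears a formal charge.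

Every structure stays as optimised in the gas phase; a solvent model changes the energy alone; every barrier is taken from the separated molecules; barriers are told in electronic energy, at B3LYP-D3(BJ)/def2-SVP. This step has a barrier of 18.1 kcal/mol in the gas phase and one of 13.5 kcal/mol in a conductor-like polarizable continuum model of acetonitrile; that makes a shift of -4.6 kcal/mol. Taking the 56 counted steps of the class together, eight of ten shifts lie from -5.6 kcal/mol to -1.0 kcal/mol, around a median of -3.3 kcal/mol; this step is one of the counted; it lies within that span. When a further step of the class is taken up, the barrier in the gas phase less 3.3 kcal/mol serves as the estimate of the one in the conductor-like model of acetonitrile, plus or minus 2.3 kcal/mol, the span's greatest distance from the median; that margin is on the change of medium alone; with 2.3 kcal/mol of margin on 3.3 kcal/mol, eight cases of ten share the sign of the shift, while its size runs from -5.6 kcal/mol to -1.0 kcal/mol. For the step at hand, 18.1 kcal/mol less 3.3 kcal/mol gives 14.8 kcal/mol; the calculation in the conductor-like model of acetonitrile gives 13.5 kcal/mol; the two lie 1.3 kcal/mol apart, inside the margin; without the 3.3 kcal/mol of the rule the gap is 4.6 kcal/mol.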